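`[F:2][C:9][F:4].CC(C)(c1c(F)c(F)c(F)c(F)c1F)[C:5]#[CH:1]`

The two alkyne carbons that react, C1 and C5, carry different groups: C1 is a terminal carbon with one hydrogen, and C5 is bonded to a quaternary carbon that bears two methyl groups and a pentafluorophenyl ring. The third reacting atom is C9, the carbene carbon, bonded to the two fluorine atoms F2 and F4 and to nothing else. The reaction as drawn is `[F:2][C:9][F:4].CC(C)(c1c(F)c(F)c(F)c(F)c1F)[C:5]#[CH:1]>>CC(C)(c1c(F)c(F)c(F)c(F)c1F)[C:5]1=[CH:1][C@:9]1([F:2])[F:4]`. As drawn, from left to right, this step is an addition of a singlet carbene to an alkyne (a cyclopropene forms).

One partner is difluorocarbene, a neutral molecule of three atoms in which C9 has two single bonds and no further substituent. The other partner has its triple bond C1-C5 at the end of the chain. C5 bears no hydrogen, and its one substituent is the quaternary carbon. That carbon holds no hydrogen either: its four bonds go to C5, to the two methyl groups and to one carbon of the six-membered ring. The other five ring carbons each bear a fluorine atom. The two methyl groups and the pentafluorophenyl ring are drawn unchanged on both sides of the arrow, and no bond is drawn as breaking. Two bonds must form, C9-C1 and C9-C5, and both end on the carbene carbon. The new bonds close a three-membered ring of C1, C5 and C9, with C1-C5, a triple bond in the alkyne, drawn as a double bond in that ring. C1 keeps its hydrogen, C5 keeps its quaternary substituent, and C9 now bears F2, F4 and the two new ring bonds.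

The geometries come from B3LYP-D3(BJ)/def2-SVP; the barriers, electronic energies in the gas phase, count from the separated molecules. +3.5 kcal/mol: by so much this step's barrier moves from B3LYP-D3(BJ)/def2-SVP, 3.1 kcal/mol, to B3LYP-D3(BJ)/def2-TZVP, 6.6 kcal/mol. Over 30 steps of the class, computed alike, that change has a median of +2.9 kcal/mol; its middle eight tenths run from +2.3 kcal/mol to +3.5 kcal/mol: this step lies at the upper edge of that span. What to allow for on a next step of this class computed alike: 0.6 kcal/mol around the barrier at B3LYP-D3(BJ)/def2-SVP with the class's median added, as in eight of ten or more of these steps. On this step itself 3.1 kcal/mol with the median added gives 6.0 kcal/mol, 0.6 kcal/mol from the 6.6 kcal/mol at B3LYP-D3(BJ)/def2-TZVP: within that allowance; without the median added the miss is 3.5 kcal/mol; this step is itself among the 30 steps counted.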